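Start with the rings: a pyrazole bearing a trifluoromethyl group, joined through an amide to an oxadiazole, which carries a thiophene on its far carbon: `c1(-c2sccc2)nn[c:2]([NH:6][C:3](=[O:1])[c:5]2[nH]nc([cH:4]2)C(F)(F)F)o1`. Pyrazole carbon C5 holds the carbonyl carbon C3, with C4 on one side of it and the ring nitrogen bearing hydrogen on the other.

No bond forms or breaks: this is a turn about the carbon-nitrogen bond of an N-aryl amide. The moving part is C3-N6. C3 carries O1 and the pyrazole at C5, while N6 carries H6 and the oxadiazole at C2, a ring carbon sitting between the ring oxygen and a ring nitrogen. Behind geometries and energies stands OrbMol v2, which is a neural network potential.

The drawing fixes the bonds and leaves the shape open. Which group keeps O1 company at each end of the turn? What path do the torsions about C3-N6 take? Does C3-N6 stretch at the top of the turn? Does N6 fold out of its plane there? Does the pyrazole feel any of this at C3-C5? Does the oxadiazole ride along? And what does the crossing cost?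

Take the neighbours of O1 first. The side of O1 is held by C2 in the form it leaves and by H6 in the form it reaches. The torsion O1-C3-N6-H6 moves from about 165° in the form it leaves to 65° in the transition structure and to about 10° in the form it reaches. The dihedral angle O1-C3-N6-C2 moves from about 5° in the form it leaves to -62° at the saddle and to about -170° in the form it reaches. At the saddle point both groups on N6 lean toward O1, one on each face of the carbonyl plane.

Now the axis and its nitrogen. At the transition state C3-N6 comes to 1.45 Å; it is 1.38 Å in the form it leaves and 1.38 Å in the form it reaches. At the saddle point the total of the bond angles around N6 comes to about 335°; it is 357° in the form it leaves and 360° in the form it reaches.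

Over to the pyrazole end. C3-C5 runs from 1.48 Å in the form it leaves to 1.46 Å in the transition structure and to 1.48 Å in the form it reaches. The departure from flat about C3-C5 is about 5° in the form it leaves, about 0° at the saddle and about 15° in the form it reaches. The group joined through N6-C2 turns as well.

OrbMol v2 approximates ωB97M-V with def2-TZVPD. On to the energies. Gas-phase electronic energy is meant, counted from the starting minimum. The turn crosses a saddle point 11.3 kcal/mol above the start. The path started from one initial conformer. The second minimum sits 1.1 kcal/mol above the first. Seen from the far minimum, that same top stands as a barrier of 10.2 kcal/mol for the way back. Only one of the two paths over the top was computed.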